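Begin at the reactant end of the path, before any bond has started to change, with the reaction as drawn: `N#Cc1ccc([C@@:7]23[CH:6]=[CH:4][C@@H:9]([CH:3]=[CH:11]2)[CH2:2][CH2:1]3)cc1>>N#Cc1ccc(-[c:7]2[cH:6][cH:4][cH:9][cH:3][cH:11]2)cc1.[CH2:2]=[CH2:1]`. As drawn, from left to right, this step is a retro-Diels-Alder loss of an alkene from a bicyclooctadiene to an arene.

What are you looking at on the left? You see two bridgehead carbons, C7 and C9, joined by three bridges of two carbons each. One bridge runs through C6 and C4, a second through C11 and C3, and each of these two is drawn with a double bond, C6-C4 and C3-C11. The third bridge, made of C1 and C2, is saturated: two methylene groups joined by a single bond.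

Now, what does each reacting atom carry? C9 bears one hydrogen. C7 bears no hydrogen; it carries a benzene ring, and that ring has a cyano group para to the link. C6, C4, C3 and C11 bear one hydrogen each, with C6 and C11 as the direct neighbours of C7. C1 and C2 bear two hydrogens each.

What happens on the way to the right-hand side? Two bonds break: C7-C1 and C9-C2. These are the two links that tie the saturated bridge to the bridgeheads. Cut them and the pair C1 and C2 leaves as ethene, `[CH2:2]=[CH2:1]`, in which C2-C1 rises to a double bond.

And which ring stays behind? C7, C6, C4, C9, C3 and C11 make a six-membered ring, and in the product, `N#Cc1ccc(-[c:7]2[cH:6][cH:4][cH:9][cH:3][cH:11]2)cc1`, it is a second benzene ring, with the cyano-bearing ring still on C7. Four ring bonds drawn single, C7-C6, C7-C11, C4-C9 and C9-C3, gain double-bond character. The two drawn double, C6-C4 and C3-C11, give up double-bond character.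

Does any pair of atoms become newly bonded? No: every change besides the two breaking bonds is a change of order between atoms already joined. So the step comes to two bonds to cut and seven bonds that change their order.

A bond's progress is the share made of its change in Wiberg bond order from end to end of the path; the energies, electronic, in the gas phase, at B3LYP-D3(BJ)/def2-SVP, count from the minimum at the reactant end of the path. The barrier comes to 25.5 kcal/mol, the reaction energy to -12.4 kcal/mol. The saddle point in numbers: C7-C1 2.17 Å (bond order 0.44) and C9-C2 2.01 Å (bond order 0.53). On the mean the two breaking bonds have come 49% of their way at the saddle point; the 43 steps of its class computed alike show a median of 50%, eight of ten between 49% and 50%: this step lies at the lower edge of that span, within a point of its end. Halved at the median of their reaction energies, -10.3 kcal/mol, these steps show a median of 49% at the saddle points of the more downhill half and of 50% in the other half: within a point of each other: in this class the two halves do not part; this step is of the more downhill half. The 87 classes computed alike, cut in three by their median reaction energies: in the most downhill third (-107.9 kcal/mol to -31.5 kcal/mol) the classes' saddle points lie at a median of 27%, in the middle third at 39%, in the third at the uphill end (-9.5 kcal/mol to +39.7 kcal/mol) at 51%; this step's class, at -10.3 kcal/mol, is of the middle third; for related steps textbooks know this direction, the more downhill the earlier the saddle point, as the Hammond postulate. In this step's class the bonds have come within one point of the class's median in eight of ten or more of the steps: so much to allow for on a next step of the class. On the same geometries the more reliable ωB97M-V/def2-TZVP gives this step a barrier of 32.8 kcal/mol and a reaction energy of -6.5 kcal/mol. At ωB97M-V/def2-TZVP the median reaction energy for this step's class would be about -5 kcal/mol in place of -10.3 kcal/mol.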